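Start with what sits on the reacting carbons. The diene `[CH2:9]=[CH:5]/[CH:8]=[CH:3]/SC` carries a methylthio group on C3, one end of its four-carbon chain, while the other end, C9, is a plain methylene. In the alkene partner `O=C/[CH:6]=[CH:2]/C(F)(F)F`, C6 bears the aldehyde group and C2 bears the trifluoromethyl group. In the product `CS[C@@H:3]1[CH:8]=[CH:5][CH2:9][C@H:6](C=O)[C@H:2]1C(F)(F)F` a six-membered carbon ring has closed. C9-C6 forms and C3-C2 forms. C9-C5 drops to a single bond, C8-C3 drops to a single bond and C6-C2 drops to a single bond, while C5-C8 rises to a double bond. At the saddle point the reacting atoms form a ring of six atoms, with the diene s-cis and the approach endo.

The forecaster reasoned that the sulfur group pushes electron density into the diene. It reasoned that the aldehyde and trifluoromethyl groups together leave the alkene short of electrons. From such a pairing the barrier should be smaller than for plain partners, though the forecaster thought that the trifluoromethyl group next to the sulfur-bearing carbon would add something back. For the reaction energy, the forecaster argued that trading two pi bonds for two sigma bonds should release a good deal of energy. It thought that the neighbouring ring substituents and the lost conjugation of the aldehyde would take some of that away.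

Before any height is quoted, the convention: barriers are counted from the separated molecules; unless something else is named they are given in electronic energy, in the gas phase, at ωB97M-V/def2-TZVP//B3LYP-D3(BJ)/def2-SVP. For this saddle point the calculation finds a 14.7 kcal/mol barrier in electronic energy above the separated molecules at ωB97M-V/def2-TZVP//B3LYP-D3(BJ)/def2-SVP in the gas phase. On the height of the climb, the blind forecast of 18.0 kcal/mol for the barrier in electronic energy above the separated molecules at ωB97M-V/def2-TZVP//B3LYP-D3(BJ)/def2-SVP in the gas phase lies 3.3 kcal/mol over the calculated value. The blind forecast of -32.0 kcal/mol for the reaction energy in electronic energy between the separate, relaxed molecules of the two sides at ωB97M-V/def2-TZVP//B3LYP-D3(BJ)/def2-SVP in the gas phase lies 12.8 kcal/mol over the calculated value.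

That first number is only one of several names for the same saddle point. As a first correction, going from electronic energy to electronic energy with zero-point energy at B3LYP-D3(BJ)/def2-SVP in the gas phase raises the barrier, counted from the separated molecules, by 2.2 kcal/mol. The enthalpy of activation is the heat content of the saddle point minus that of the starting molecules, thermal energy included. Here it comes out as a 15.7 kcal/mol barrier in enthalpy above the separated molecules at ωB97M-V/def2-TZVP//B3LYP-D3(BJ)/def2-SVP in the gas phase. The next kind of energy gives a 31.8 kcal/mol barrier in free energy (harmonic, 1 atm) above the separated molecules at ωB97M-V/def2-TZVP//B3LYP-D3(BJ)/def2-SVP in the gas phase. Handling the soft vibrations differently leads to a 32.2 kcal/mol barrier in free energy (low modes after Grimme, 1 atm) above the separated molecules at ωB97M-V/def2-TZVP//B3LYP-D3(BJ)/def2-SVP in the gas phase. With the other standard state the same treatment yields a 30.3 kcal/mol barrier in free energy (low modes after Grimme, 1 M) above the separated molecules at ωB97M-V/def2-TZVP//B3LYP-D3(BJ)/def2-SVP in the gas phase.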